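The opening thought on seeing `[CH2:1]=[NH+:9][CH2-:6].CO[CH:4]=[CH2:7]>>CO[C@@H:4]1[CH2:6][NH:9][CH2:1][CH2:7]1` is that a five-membered ring has to close from two separate molecules. As drawn, from left to right, this step is a 1,3-dipolar cycloaddition of an azomethine ylide to an alkene. Partner A is `[CH2:1]=[NH+:9][CH2-:6]`, which bears C1, C6 and N9, and partner B is `[CH2:7]=[CH:4]OC`, which bears C4 and C7. In partner A, N9 stands between C1 and C6, with a formal plus on the nitrogen and a formal minus on C6. It stays between those two carbons in the ring. C4 carries the methoxy group and keeps it. C1-C7 and C6-C4 are the two new bonds, and the product has no formal charge left.

The forecaster judged the ylide to be a very reactive dipole with a small frontier gap, and it reasoned that the ylide would act mainly as the nucleophile. The forecaster expected the electron-rich alkene of partner B to be an imperfect match for such a nucleophile. That mismatch should raise the barrier somewhat, but the reactivity of the ylide should keep the electronic part low. Counted in free energy from separate molecules, the loss of freedom on joining should add a further cost. The forecaster reasoned that the methoxy group would polarise the alkene, with C4 taking up electron density from the ylide and C7 giving it up to the ylide. The forecaster expected C6-C4 to be further on than C1-C7 since it pictured the ylide as the donor. Both distances should be long at the transition state. The forecaster argued that a dipole this reactive should give an early transition state.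

Now to the calculation, and to the height of the climb. Throughout what comes next, unless something else is named, barriers are counted from the separated molecules and given in free energy (low modes after Grimme, 1 M), in the gas phase, at ωB97M-V/def2-TZVP//B3LYP-D3(BJ)/def2-SVP. The transition state found is the endo one, and its reacting atoms form a ring of five. The calculation gives a barrier that comes to 14.7 kcal/mol above the separated molecules, in free energy (low modes after Grimme, 1 M) at ωB97M-V/def2-TZVP//B3LYP-D3(BJ)/def2-SVP in the gas phase. The blind forecast of 18.0 kcal/mol for the barrier in free energy (low modes after Grimme, 1 M) above the separated molecules at ωB97M-V/def2-TZVP//B3LYP-D3(BJ)/def2-SVP in the gas phase turned out 3.3 kcal/mol too high.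

What goes into that climb at the saddle point? The bill for shape opens with 7.3 kcal/mol of electronic energy to distort partner A into its transition-state shape at B3LYP-D3(BJ)/def2-SVP in the gas phase. Alongside it stands 7.2 kcal/mol of electronic energy to distort partner B into its transition-state shape at B3LYP-D3(BJ)/def2-SVP in the gas phase. Once bent into shape, the two partners meet with an electronic interaction energy of -12.6 kcal/mol between the two distorted partners at the transition state at B3LYP-D3(BJ)/def2-SVP in the gas phase. For the step from one end to the other, the figure is a -53.8 kcal/mol reaction energy between the separate, relaxed molecules of the two sides, in free energy (low modes after Grimme, 1 M) at ωB97M-V/def2-TZVP//B3LYP-D3(BJ)/def2-SVP in the gas phase.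

How far have electrons and bonds moved by the saddle point? For these numbers, the charges are IAO charges and the bond orders are of Wiberg's kind, in the IAO basis, at B3LYP-D3(BJ)/def2-SVP. Between the two molecules, partner A has given up 0.08 e of charge at the transition state, and partner B has taken up 0.08 e of charge at the transition state. Inside partner A the calculation has a bond order of 1.36 for C1-N9 at the transition state and a bond order of 1.30 for N9-C6. The double bond of partner B stands with a bond order of 1.61 for C7-C4. The new contacts show a bond order of 0.28 for C1-C7 and a bond order of 0.26 for C6-C4. C1-C7 has covered 28% of the way to its product bond order, and C6-C4 has covered 27% of the way to its product bond order. The two forming bonds have made 27% of their change in bond order on average. C1-C7 and C6-C4 are about equally far along at the transition state, with a synchronicity of 0.98 at the transition state.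

The motion across the saddle point has a single imaginary frequency of 354i cm-1. Within that motion, C1-C7 makes up 56% of the stretching of the two forming bonds in the imaginary mode, and C6-C4 makes up 44% of the stretching of the two forming bonds in the imaginary mode. The path has a single stage. The blind forecast that the transition state would be early holds: the transition state is early.

That leaves the distances themselves. For scale, the finished ring has C1-C7 at 1.56 Å at the product end of the path and C6-C4 at 1.54 Å. The optimised saddle point has C1-C7 at 2.42 Å at the transition state. The forecast of 2.38 Å for C1-C7 turned out 0.04 Å too short, which counts as a hit. The other contact shows up as C6-C4 at 2.48 Å. The forecast of 2.22 Å for C6-C4 turned out 0.26 Å too short. The guess that C6-C4 would be further on than C1-C7 did not hold.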